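`C[S@+:3]([CH2:1][C:6](C1CCC1)=[CH2:9])[CH2-:4]`

How much does the barrier of this sulfur rearrangement move when only the group on C6 is swapped?

I start from the drawing of the cyclobutyl member: `C[S@+:3]([CH2:1][C:6](C1CCC1)=[CH2:9])[CH2-:4]>>C[S:3][CH2:4][CH2:9][C:6](C1CCC1)=[CH2:1]`. On the left stands a positive sulfur, S3, with a negative methylene carbon, C4, bonded right next to it. S3 also holds a methyl group and a second methylene carbon, C1, and C1 leads to the double bond between C6 and C9. Reading across the arrow, the negative carbon C4 ends up bonded to the outer end of that double bond. So C9-C4 forms and C1-S3 breaks. C6-C1 rises to a double bond, and C9-C6 drops to a single bond. On the right the charges are gone, and the sulfur holds just its methyl group and C4. At the transition state the reacting atoms C1, S3, C4, C9 and C6 form a ring of five atoms. All four members share these bond changes, these labels and this ring.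

Making these four compounds, I change one thing. The group on C6 hangs directly on an atom of the reacting ring, and its own bond to C6 stays intact from left to right. The cyclobutyl group joins C6 through a carbon of a four-membered ring. The other three join C6 through a methylene carbon, and they are open chains: the methoxymethyl member `C=C(COC)C[S@@+]([CH2-])C`, the isobutyl member `C=C(CC(C)C)C[S@+]([CH2-])C` and the ethyl member `C=C(CC)C[S@@+]([CH2-])C`. Past that methylene they part ways. The methoxymethyl group has an oxygen there, the isobutyl group has a branching carbon, and the ethyl group simply ends in a methyl. That gives two ways of sorting them: ring against chain, and oxygen against carbon and hydrogen alone.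

So how high is the climb in each case? For what follows, barriers are counted from the reactant at its lowest located minimum; unless something else is named they are given in electronic energy, in the gas phase, at ωB97M-V/def2-TZVP//B3LYP-D3(BJ)/def2-SVP. Set the ring beside the oxygen-bearing chain: the barrier in electronic energy above the reactant at its lowest located minimum at ωB97M-V/def2-TZVP//B3LYP-D3(BJ)/def2-SVP in the gas phase for the cyclobutyl member, 7.7 kcal/mol, is higher than that for the methoxymethyl member, 5.3 kcal/mol. The two all-carbon chains make the second pair: the barrier in electronic energy above the reactant at its lowest located minimum at ωB97M-V/def2-TZVP//B3LYP-D3(BJ)/def2-SVP in the gas phase for the isobutyl member, 6.9 kcal/mol, is lower than that for the ethyl member, 8.1 kcal/mol. Over the whole series the calculation gives a range of 2.8 kcal/mol between the lowest and the highest value of the barrier in electronic energy above the reactant at its lowest located minimum at ωB97M-V/def2-TZVP//B3LYP-D3(BJ)/def2-SVP in the gas phase in the series.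

What else changes from one member to the next? The overall reaction energy is the plainest thing to ask about, one compound at a time. The cyclobutyl compound comes with a reaction energy for the cyclobutyl member of -53.1 kcal/mol in electronic energy between the separate, relaxed molecules of the two sides at ωB97M-V/def2-TZVP//B3LYP-D3(BJ)/def2-SVP in the gas phase. The methoxymethyl compound comes with a reaction energy for the methoxymethyl member of -55.4 kcal/mol in electronic energy between the separate, relaxed molecules of the two sides at ωB97M-V/def2-TZVP//B3LYP-D3(BJ)/def2-SVP in the gas phase. The isobutyl compound comes with a reaction energy for the isobutyl member of -54.2 kcal/mol in electronic energy between the separate, relaxed molecules of the two sides at ωB97M-V/def2-TZVP//B3LYP-D3(BJ)/def2-SVP in the gas phase. The ethyl compound comes with a reaction energy for the ethyl member of -53.3 kcal/mol in electronic energy between the separate, relaxed molecules of the two sides at ωB97M-V/def2-TZVP//B3LYP-D3(BJ)/def2-SVP in the gas phase.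

Now the transition state itself, and how far the two main bonds have moved by the time it is reached. On the terms used from here on, by bond order is meant the Wiberg bond order in the IAO basis, by charge the IAO charge, at B3LYP-D3(BJ)/def2-SVP. Where on the path does the top of the climb lie? In the calculation, the transition state is early in all four members. The distances come next, the new bond and the breaking bond side by side. The optimised structures have lengths of 2.86 Å for C9-C4 and 2.30 Å for C1-S3 at the transition state of the cyclobutyl member, and lengths of 2.86 Å for C9-C4 and 2.29 Å for C1-S3 at the transition state of the methoxymethyl member. Beside them stand lengths of 2.87 Å for C9-C4 and 2.31 Å for C1-S3 at the transition state of the isobutyl member, and lengths of 2.85 Å for C9-C4 and 2.32 Å for C1-S3 at the transition state of the ethyl member.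

Which of the two bonds has come the greater way in each compound? At the transition state of the cyclobutyl member, C9-C4 is less advanced than C1-S3, and C1-S3 is further along than C9-C4 at the transition state of the methoxymethyl member. In the two all-carbon chains, C1-S3 is further along than C9-C4 at the transition state of the isobutyl member, and C1-S3 is further along than C9-C4 at the transition state of the ethyl member.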